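Both reactants share one core: a four-membered ring with one oxygen in it, a ring double bond, and a ring carbon carrying two methyl groups. Drawn with labels, one reaction is `COC(=O)c1ccc([C:5]2=[CH:6][O:9][C:3]2(C)C)cc1>>COC(=O)c1ccc([C:5]([CH:6]=[O:9])=[C:3](C)C)cc1` and the other is `C[C:3]1(C)[O:9][CH:6]=[C:5]1C#N>>C[C:3](C)=[C:5](C#N)[CH:6]=[O:9]`. In both, O9-C3 breaks. O9-C6 rises to a double bond, C5-C3 rises to a double bond, and C6-C5 drops to a single bond. The ring is gone in each product: C6 ends as a carbonyl carbon, and C3 still carries its two methyl groups.

One thing differs: the group on C5. In one reaction it is the 4-(methoxycarbonyl)phenyl group, in the other the cyano group. C5 keeps both its ring neighbours, and neither of its ring bonds breaks as drawn. It stands next to C3, an end of the bond that breaks. What does the swap do to the barrier? How far has O9-C3 gone at each transition state? What charge sits on the reacting atoms? And where does each step end?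

The barrier comes first. Energies are given in electronic energy at ωB97M-V/def2-TZVP//B3LYP-D3(BJ)/def2-SVP in the gas phase, unless something else is named, and a barrier is counted from the reactant at its lowest located minimum. For this pair, going from the 4-(methoxycarbonyl)phenyl member to the cyano member lowers the barrier in electronic energy above the reactant at its lowest located minimum at ωB97M-V/def2-TZVP//B3LYP-D3(BJ)/def2-SVP in the gas phase by 2.5 kcal/mol, from 27.8 kcal/mol to 25.3 kcal/mol.

Now the two transition states. The charges are IAO charges and the bond orders are of Wiberg's kind, in the IAO basis, at B3LYP-D3(BJ)/def2-SVP. The bond to ask about is O9-C3, with C3 as the neighbour of the changed position. How much of its change in bond order has O9-C3 made in each member, and what charge does O9 carry? The two members are about the same in the share of its change in bond order that O9-C3 has made and the charge on O9, all at the transition state. Where does each saddle point lie along its path? The transition state is central in both members.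

That leaves C3 itself, the carbon next to the changed position. What charge does it carry at the saddle point? The calculation places 0.28 e on C3 at the transition state of the 4-(methoxycarbonyl)phenyl member, beside 0.30 e on C3 at the transition state of the cyano member.

Where does each step end, with the ring open and the products relaxed? The reaction energy in electronic energy between the separate, relaxed molecules of the two sides at ωB97M-V/def2-TZVP//B3LYP-D3(BJ)/def2-SVP in the gas phase for the 4-(methoxycarbonyl)phenyl member, -16.0 kcal/mol, is higher than that for the cyano member, -19.4 kcal/mol.

One check remains: the same pair of barriers from the method that gave the geometries. The barrier in electronic energy above the reactant at its lowest located minimum at B3LYP-D3(BJ)/def2-SVP in the gas phase for the 4-(methoxycarbonyl)phenyl member, 24.0 kcal/mol, is higher than that for the cyano member, 22.4 kcal/mol.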